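Which bonds have to be made here, and which have to change? Read them from the labels in `CC(C)[CH:5]=[C:4]=O.O=[C:1]=[CH:9]Br>>CC(C)[C@H:5]1[C:4](=O)[C@H:9](Br)[C:1]1=O`. The step drawn here, read from left to right, is a [2+2] cycloaddition of two ketenes to a cyclobutane-1,3-dione.

Take the bonds you must make. There are two of them, C5-C1 and C4-C9, both new carbon-carbon bonds, and nothing in this step is drawn as breaking. What happens to the double bonds? C5-C4 drops to a single bond, and C9-C1 drops to a single bond.

Now look at the molecules that carry these atoms. The one on the left is a ketene in which C5 is doubly bonded to C4, and C4 is doubly bonded to oxygen. C5 bears one hydrogen and an isopropyl group. The one on the right is also a ketene: C9 is doubly bonded to C1, and C1 is doubly bonded to oxygen. C9 bears one hydrogen and a bromine atom.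

Which atoms pair up? Each new bond joins the substituted end of one ketene to the carbonyl carbon of the other. C5, with its isopropyl group, is joined to C1, and C9, with its bromine, is joined to C4.

What do you get? A four-membered ring of carbon atoms, running C5, C4, C9, C1 and closed by C5-C1. C4 and C1 each keep a doubly bonded oxygen as ring carbonyl carbons, while C5 and C9 each bear a hydrogen and their substituent and are drawn as stereocentres.

Geometries from B3LYP-D3(BJ)/def2-SVP; on them electronic energies in the gas phase, barriers from the separated molecules. The barrier of this step: 13.6 kcal/mol at B3LYP/def2-SVP; 7.1 kcal/mol at B3LYP-D3(BJ)/def2-SVP; the move, -6.5 kcal/mol. Over 99 steps of the class, computed alike, that change has a median of -6.1 kcal/mol; its middle eight tenths run from -8.0 kcal/mol to -4.8 kcal/mol: this step lies inside that span. What to allow for on a next step of this class computed alike: 1.9 kcal/mol around the barrier at B3LYP/def2-SVP with the class's median added, as in eight of ten or more of these steps. Held against this step: the sum, 7.5 kcal/mol, lies 0.4 kcal/mol from the barrier at B3LYP-D3(BJ)/def2-SVP, 7.1 kcal/mol: inside the allowance.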